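Two bonds have to break in `C[C:1]1=[C:7](Br)[CH2:8][O:6][S@:5](=O)[CH2:3]1>>C[C:1]([C:7](Br)=[CH2:8])=[CH2:3].O=[S:5]=[O:6]`: C3-S5 and C8-O6. No new pair of atoms gets joined. The sultine ring as drawn has six members, C1, C7, C8, O6, S5 and C3, with the methyl group on C1, the bromine on C7 and a second oxygen on S5. The four ring carbons have to reorganise in the same step: C3-C1 rises to a double bond, C7-C8 rises to a double bond and C1-C7 drops to a single bond. On the sulfur side, O6-S5 rises to a double bond, and the sulfur leaves carrying both oxygens.

As drawn, from left to right, this step is a retro-hetero-Diels-Alder loss of sulfur dioxide from a sultine to a diene.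

I read a computed barrier the way I read a yield: I want the conditions written next to it. Here the saddle point and the minima on both sides were optimised at B3LYP-D3(BJ)/def2-SVP, and every other level in this account is a single point on those structures. In the calculation the reacting atoms at the saddle point form a ring of six atoms, and the shape is endo. How high is the barrier to losing sulfur dioxide from this sultine? What number does each level put on it? And what does the whole step cost between separate molecules?

The setting, unless another is named: electronic energy, B3LYP-D3(BJ)/def2-SVP, the gas phase, with a barrier measured from the reactant at its lowest located minimum. Start with the level that supplied the structures, where the calculation finds a barrier of 21.7 kcal/mol above the reactant at its lowest located minimum, in electronic energy at B3LYP-D3(BJ)/def2-SVP in the gas phase. On the same basis set, the same saddle point carries a barrier of 22.8 kcal/mol above the reactant at its lowest located minimum, in electronic energy at B3LYP/def2-SVP//B3LYP-D3(BJ)/def2-SVP in the gas phase. The next level, with its own functional and basis set, gives a barrier of 22.9 kcal/mol above the reactant at its lowest located minimum, in electronic energy at PBE0-D3(BJ)/def2-TZVP//B3LYP-D3(BJ)/def2-SVP in the gas phase. Two further levels remain, and the first of them gives a barrier of 24.9 kcal/mol above the reactant at its lowest located minimum, in electronic energy at ωB97X-D/def2-TZVP//B3LYP-D3(BJ)/def2-SVP in the gas phase. The second reports a barrier of 25.5 kcal/mol above the reactant at its lowest located minimum, in electronic energy at ωB97M-V/def2-TZVP//B3LYP-D3(BJ)/def2-SVP in the gas phase.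

Now the cost of the whole step, from the sultine to the separate diene and sulfur dioxide. The calculation assigns the step an 18.3 kcal/mol reaction energy between the separate, relaxed molecules of the two sides, in electronic energy at B3LYP-D3(BJ)/def2-SVP in the gas phase. In the same order of levels, next comes an 11.8 kcal/mol reaction energy between the separate, relaxed molecules of the two sides, in electronic energy at B3LYP/def2-SVP//B3LYP-D3(BJ)/def2-SVP in the gas phase. After that stands a 16.7 kcal/mol reaction energy between the separate, relaxed molecules of the two sides, in electronic energy at PBE0-D3(BJ)/def2-TZVP//B3LYP-D3(BJ)/def2-SVP in the gas phase. The fourth entry is a 9.2 kcal/mol reaction energy between the separate, relaxed molecules of the two sides, in electronic energy at ωB97X-D/def2-TZVP//B3LYP-D3(BJ)/def2-SVP in the gas phase. The list closes with an 11.3 kcal/mol reaction energy between the separate, relaxed molecules of the two sides, in electronic energy at ωB97M-V/def2-TZVP//B3LYP-D3(BJ)/def2-SVP in the gas phase.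

Last, I set each single point on the barrier beside the level of the geometry, again in the same order. Taking the levels one at a time, in electronic energy in the gas phase, the change from B3LYP-D3(BJ)/def2-SVP to B3LYP/def2-SVP//B3LYP-D3(BJ)/def2-SVP raises the barrier, counted from the reactant at its lowest located minimum, by 1.1 kcal/mol. For the next level, in electronic energy in the gas phase, the change from B3LYP-D3(BJ)/def2-SVP to PBE0-D3(BJ)/def2-TZVP//B3LYP-D3(BJ)/def2-SVP raises the barrier, counted from the reactant at its lowest located minimum, by 1.2 kcal/mol. Then, in electronic energy in the gas phase, the change from B3LYP-D3(BJ)/def2-SVP to ωB97X-D/def2-TZVP//B3LYP-D3(BJ)/def2-SVP raises the barrier, counted from the reactant at its lowest located minimum, by 3.2 kcal/mol. And finally, in electronic energy in the gas phase, the change from B3LYP-D3(BJ)/def2-SVP to ωB97M-V/def2-TZVP//B3LYP-D3(BJ)/def2-SVP raises the barrier, counted from the reactant at its lowest located minimum, by 3.8 kcal/mol.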